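The bonds at stake in this case join nickel, carbon and hydrogen, and the whole change sits in the alkyl chain on the metal: `[Ni:1]([Br:6])(<-[P:2](c1ccccc1)(c1ccccc1)c1ccccc1)[CH2:5][CH2:3]c1c([nH]c(c1)/C=C/C(c1ccccc1)=O)Br>>[NiH:1]<-1([Br:6])(<-[CH:3](=[CH2:5]1)c1c([nH]c(c1)/C=C/C(c1ccccc1)=O)Br)<-[P:2](c1ccccc1)(c1ccccc1)c1ccccc1`. As the drawing has it, Ni1-H3 forms, and C3-H3 breaks; C3 joins Ni1 as part of the bound alkene. What happens here is the loss of a beta hydrogen from a nickel alkyl to the metal. The chain runs from Ni1 through C5, a methylene carbon, to C3, which carries H3 and a pyrrole ring. That ring bears a bromine on the carbon next to the point of attachment, and the ring carbon on the other side of the nitrogen carries a chain with a carbon-carbon double bond that ends in a phenyl ketone. Behind both energies and geometries stands a neural network potential, OrbMol v2. The discussion starts with the metal. At the start Ni1 bears triphenylphosphine and bromide. At the end Ni1 carries the former H3, Br6, P2 and the alkene made of C3 and C5, while the pyrrole ring and its chain stay as drawn.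

The drawing leaves several matters open. Does H3 already touch the metal before the step begins? At the start H3 and C3 are held by Ni1 in an agostic contact, which the drawing omits. In the first minimum C3-H3 stands at 1.22 Å; Ni1-C3 is 2.10 Å in the first minimum. Which groups stand across the metal from each other? At the start C5 stands across Ni1 from P2, at the end the former H3 from Br6; forms with the ligands rearranged were left out. Which spin state carries the step? All three points were computed with paired spins, as a singlet. How far along is H3 at the saddle? Ni1-H3 is 1.43 Å at the saddle, against 1.60 Å in the first minimum and 1.44 Å in the second minimum. The saddle-point length of C3-H3 is left out, as the method fixes it less well.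

The carbon frame and the other ligands move as well. C5-C3 is 1.48 Å in the first minimum, 1.39 Å in the transition state and 1.36 Å in the second minimum. Ni1-C5 moves from 1.88 Å in the first minimum to 2.01 Å at the saddle. Ni1-P2 reads 2.18 Å at the saddle, against 2.25 Å in the first minimum and 2.12 Å in the second minimum; at the saddle point Ni1-Br6 reads 2.34 Å; it is 2.29 Å in the first minimum and 2.36 Å in the second minimum. The angle C5-Ni1-Br6 goes from 97° in the first minimum to 94° at the saddle point and to 89° in the second minimum.

OrbMol v2 aims to copy ωB97M-V/def2-TZVPD; a small network trained at this level on like steps corrected the electronic energies. What, then, does the step cost, and what does the way back cost? Barriers count from the first minimum, in gas-phase electronic energy, except where stated. The forward step carries a barrier that comes to 2.9 kcal/mol in electronic energy. The barrier belongs to a single initial conformer. The end lies 1.8 kcal/mol above the start in electronic energy. In one direction, forward or back, the barrier is near the error of the method. Does the motion of the hydrogen alter this picture? Zero-point energy is left out of the electronic energies, while a hydrogen moves in this step. The reverse barrier stays below one kcal/mol once zero-point energy is added. Beside this stands 2.7 kcal/mol as the free energy of activation at 298 K and one atmosphere (low modes treated after Grimme). In free energy at 298 K the end lies at 1.6 kcal/mol against the start. Thermal terms come from the potential without the correction.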